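`C/[N+:5]([O-:4])=[CH:2]/c1ccc(F)cc1.C/[CH:1]=[CH:8]/C=O`

A methyl group on N5 and a para-fluorophenyl ring on C2 mark the left-hand molecule of the reaction `C/[N+:5]([O-:4])=[CH:2]/c1ccc(F)cc1.C/[CH:1]=[CH:8]/C=O>>C[N:5]1[O:4][C@@H:1](C)[C@H:8](C=O)[C@@H:2]1c1ccc(F)cc1`, while a methyl group on C1 and a formyl group on C8 mark the right-hand one. As drawn, from left to right, this step is a 1,3-dipolar cycloaddition of a nitrone to an alkene. The reacting unit of the nitrone is the three-atom chain C2, N5, O4: C2 is doubly bonded to N5, N5 bears a formal positive charge and O4 a formal negative charge. C2 holds one hydrogen besides the aryl ring, and N5 holds the methyl group as its third substituent. Across the C2-N5 double bond, the methyl group and the aryl ring are drawn trans. The alkene is crotonaldehyde, with its carbon-carbon double bond between C1 and C8, also drawn trans. Each of these two carbons holds one hydrogen besides its substituent. The fluorine on the aryl ring and the aldehyde carbonyl stand outside the bond changes. Each end of the nitrone chain meets one end of the alkene: the new bond C2-C8 forms between carbon and carbon, and the new bond O4-C1 forms between oxygen and carbon. C2-N5 drops to a single bond, and C8-C1 drops to a single bond. The transition state of this step is exo, with the aldehyde carbonyl s-trans to the reacting double bond beside it, and there the reacting atoms form a ring of five atoms. The product is an isoxazolidine, a five-membered ring of N5, O4, C1, C8 and C2 with no formal charges, in which N5 bears the methyl group, C2 the aryl ring, C8 the formyl group and C1 the methyl group, and C1, C8 and C2 are stereocentres. Barriers from the separated molecules, in electronic energy, in the gas phase, on geometries optimised at B3LYP-D3(BJ)/def2-SVP. The barrier of this step: 8.3 kcal/mol at B3LYP-D3(BJ)/def2-SVP; 14.2 kcal/mol at B3LYP-D3(BJ)/def2-TZVP; the move, +5.9 kcal/mol. The 299 steps of its class computed alike show +5.5 kcal/mol in the median for that change, eight of ten between +4.3 kcal/mol and +6.6 kcal/mol: this step lies inside that span. For a next step of this class computed alike: add the class's median to the barrier at B3LYP-D3(BJ)/def2-SVP and allow for 1.2 kcal/mol: so near the sum came to the barrier at B3LYP-D3(BJ)/def2-TZVP in eight of ten or more of these steps. On this step itself 8.3 kcal/mol with the median added gives 13.8 kcal/mol, 0.4 kcal/mol from the 14.2 kcal/mol at B3LYP-D3(BJ)/def2-TZVP: within that allowance.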